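Which bonds have to be made and broken in the step `COC(=O)c1ccc([C-:6]([CH:8]=[CH2:2])[N+:1]#[C:5]C)cc1>>COC(=O)c1ccc([C:6]2=[CH:8][CH2:2][C:5](C)=[N:1]2)cc1`, and what barrier does the calculation give for it? The step drawn here, read from left to right, is a 1,5-electrocyclisation of a C-vinyl nitrile ylide. One bond has to be made, C5-C2, and no bond breaks outright; the remaining changes are changes of bond order. The reactant `[CH2:2]=[CH:8][C-:6]([N+:1]#[C:5]C)c1ccc(C(=O)OC)cc1` holds the reacting atoms in an open chain of five: C2, C8, C6, N1, C5. C2 is the methylene end of the vinyl group, drawn with a double bond to C8, and C8 bears one hydrogen. C8 is joined by a single bond to C6, which carries the formal negative charge. C6 also bears a benzene ring, and that ring has a methyl ester group at the position para to C6. N1, bonded to C6, carries the formal positive charge and is joined by a triple bond to C5, and C5 bears a methyl group. The two ends of the chain, C2 and C5, are the atoms that have to meet. C6-C8 rises to a double bond, C8-C2 drops to a single bond, and C5-N1 drops from a triple to a double bond. C6-N1 is drawn single on both sides. The product `COC(=O)c1ccc([C:6]2=[CH:8][CH2:2][C:5](C)=[N:1]2)cc1` is a neutral five-membered ring of N1, C6, C8, C2 and C5, closed by the new C5-C2 bond. In it C2 is a ring methylene, C5 bears the methyl group and C6 the aryl group. Electronic energies in the gas phase, barriers from the reactant at its lowest located minimum; both levels on geometries from B3LYP-D3(BJ)/def2-SVP. 11.8 kcal/mol at M06-2X/def2-TZVP, 9.0 kcal/mol at ωB97M-V/def2-TZVP: this step's barrier moves by -2.8 kcal/mol between the two. The 66 steps of its class computed alike show -2.8 kcal/mol in the median for that change, eight of ten between -3.2 kcal/mol and -2.6 kcal/mol: this step lies inside that span. Add the class's median to a barrier at M06-2X/def2-TZVP: in eight of ten or more of these steps the sum lay within 0.4 kcal/mol of the barrier at ωB97M-V/def2-TZVP; on a next step of the class allow for as much. For this step too the sum came within the allowance: 9.0 kcal/mol, 0.0 kcal/mol from its barrier at ωB97M-V/def2-TZVP; taken as it is, the barrier at M06-2X/def2-TZVP misses that at ωB97M-V/def2-TZVP by 2.8 kcal/mol; this step is itself among the 66 steps counted.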